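`c1cc(C2(c3ccoc3)C[C:7]([C:3](=[O:9])[O-:8])([N+:10](=[O:6])[O-:4])C2)co1`

Nothing has to be made here between atoms that stand apart, and one bond has to break, C3-C7: `c1cc(C2(c3ccoc3)C[C:7]([C:3](=[O:9])[O-:8])([N+:10](=[O:6])[O-:4])C2)co1>>[O:9]=[C:3]=[O:8].c1cc(C2(c3ccoc3)C[C:7](=[N+:10]([O-:6])[O-:4])C2)co1`. As drawn, from left to right, this step is a loss of carbon dioxide from a nitroacetate anion.

Take the left side. C7 is a corner of a four-membered carbon ring, flanked by two methylene carbons, and it carries two groups: the carboxylate through C3 and the nitro group through N10. The ring corner across from C7 holds two furan rings. The negative charge of the carboxylate is drawn on O8, and O9 is its double-bonded oxygen. N10 bears a formal plus charge, with a double bond to O6 and a single bond to O4, which has a formal minus charge.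

Now the right side. C3 has left with O8 and O9 as carbon dioxide, and both oxygens on C3 are double-bonded there. So O8-C3 rises to a double bond. The four-membered ring stays whole, and C7 is bound to its two ring neighbours and to N10. C7-N10 rises to a double bond, and N10-O6 drops to a single bond. O6 and O4 each carry a formal minus charge on the right, and N10 keeps its plus charge.

The drawing leaves open what the energy does along the way. Unless something else is named, an energy here is an electronic energy at B3LYP-D3(BJ)/ma-def2-SVP (with p functions on hydrogen) in a conductor-like polarizable continuum model of water and a barrier is counted from the minimum at the reactant end of the path; the geometries were optimised in that medium too. By bond order is meant the Wiberg bond order in the IAO basis. The path has a single stage.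

Where on the stretch does C3-C7 reach the middle of its change? C3-C7 reaches half of its change at 44% of the stretch of the path in which the bonds change. Now the length of C3-C7. In the calculation, 52% of the way along the stretch of the path in which the bonds change, the electronic energy at B3LYP-D3(BJ)/ma-def2-SVP (with p functions on hydrogen) in a conductor-like polarizable continuum model of water lies 13.6 kcal/mol above the minimum at the reactant end of the path; C3-C7 measures 2.16 Å (bond order 0.33).

Where does the transition state lie? 68% of the stretch of the path in which the bonds change lies before the transition state. How far has C3-C7 come at the transition state? Early or late is judged here by the bond order: the breaking bond has come 77% of its way at the transition state (early under 40%, late over 60%), which makes it late; the place on the way, in per cent of the stretch, is a second measure. How high is the barrier? The calculation gives a barrier that comes to 14.4 kcal/mol above the minimum at the reactant end of the path, in electronic energy at B3LYP-D3(BJ)/ma-def2-SVP (with p functions on hydrogen) in a conductor-like polarizable continuum model of water. Beside it stands a barrier that comes to 18.3 kcal/mol above the minimum at the reactant end of the path, in electronic energy at ωB97M-V/def2-TZVP//B3LYP-D3(BJ)/ma-def2-SVP (with p functions on hydrogen) in a conductor-like polarizable continuum model of water.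

The bond to look at then is C3-C7 again. 100% of the way along the stretch of the path in which the bonds change, the electronic energy at B3LYP-D3(BJ)/ma-def2-SVP (with p functions on hydrogen) in a conductor-like polarizable continuum model of water lies 12.5 kcal/mol above the minimum at the reactant end of the path; C3-C7 measures 2.63 Å (bond order 0.05). At 100% of that stretch the path is not yet at its end: the energy there lies 2.2 kcal/mol above the minimum at the product end of the path. Computed, the step has a 10.3 kcal/mol reaction energy between the minima at the two ends of the path, in electronic energy at B3LYP-D3(BJ)/ma-def2-SVP (with p functions on hydrogen) in a conductor-like polarizable continuum model of water.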